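The bromine of `Br[c:2]1[cH:4][cH:7][cH:3]o1` sits on C2, directly beside the ring oxygen, while C3, the carbon on the oxygen's other side, carries a hydrogen. In `[CH2:8]=[C:1](C)C(=O)C(F)(F)F`, C1 bears a methyl group and a trifluoroacetyl group, and its double-bond partner C8 is a methylene end. The step as drawn is `Br[c:2]1o[cH:3][cH:7][cH:4]1.C[C:1](C(=O)C(F)(F)F)=[CH2:8]>>C[C@@:1]1(C(=O)C(F)(F)F)[C@H:3]2O[C@:2](Br)([CH:4]=[CH:7]2)[CH2:8]1`.

The step drawn here, read from left to right, is a Diels-Alder reaction.

Two bonds form, C2-C8 and C3-C1. C8-C1 drops to a single bond. C2-C4 drops to a single bond, and so does C7-C3, while C4-C7 rises to a double bond. The bromine stays on C2, and the ring oxygen stays bonded to both C2 and C3.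

The saddle point and the minima on both sides were optimised at B3LYP-D3(BJ)/def2-SVP. At that saddle point the reacting atoms form a ring of six atoms, and the structure is endo, with the trifluoroacetyl group as the reference group. Every other level enters as a single point on these geometries. How high is the barrier at each level? What reaction energy belongs to each? How far does each level stand from the geometry's own?

What follows is electronic energy at B3LYP-D3(BJ)/def2-SVP in the gas phase, with each barrier counted from the separated molecules, wherever nothing else is named. On that footing the calculation arrives at a 10.6 kcal/mol barrier at B3LYP-D3(BJ)/def2-SVP in the gas phase, in electronic energy, above the separated molecules. The first single point returns a 21.6 kcal/mol barrier at B3LYP/def2-SVP//B3LYP-D3(BJ)/def2-SVP in the gas phase, in electronic energy, above the separated molecules. A second yields a 12.1 kcal/mol barrier at PBE0-D3(BJ)/def2-TZVP//B3LYP-D3(BJ)/def2-SVP in the gas phase, in electronic energy, above the separated molecules. The next pair of single points gives a 12.6 kcal/mol barrier at M06-2X/6-31G(d)//B3LYP-D3(BJ)/def2-SVP in the gas phase, in electronic energy, above the separated molecules and a 16.9 kcal/mol barrier at M06-2X/def2-TZVP//B3LYP-D3(BJ)/def2-SVP in the gas phase, in electronic energy, above the separated molecules. The series closes with a 14.2 kcal/mol barrier at ωB97X-D/def2-SVP//B3LYP-D3(BJ)/def2-SVP in the gas phase, in electronic energy, above the separated molecules.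

Now the two ends of the step, the separate reactants and the drawn product. The geometry's own level has a -10.7 kcal/mol reaction energy at B3LYP-D3(BJ)/def2-SVP in the gas phase, in electronic energy, between the separate, relaxed molecules of the two sides. The first single point gives a -0.2 kcal/mol reaction energy at B3LYP/def2-SVP//B3LYP-D3(BJ)/def2-SVP in the gas phase, in electronic energy, between the separate, relaxed molecules of the two sides. The second comes to a -14.6 kcal/mol reaction energy at PBE0-D3(BJ)/def2-TZVP//B3LYP-D3(BJ)/def2-SVP in the gas phase, in electronic energy, between the separate, relaxed molecules of the two sides. The next pair has a -17.2 kcal/mol reaction energy at M06-2X/6-31G(d)//B3LYP-D3(BJ)/def2-SVP in the gas phase, in electronic energy, between the separate, relaxed molecules of the two sides and a -10.5 kcal/mol reaction energy at M06-2X/def2-TZVP//B3LYP-D3(BJ)/def2-SVP in the gas phase, in electronic energy, between the separate, relaxed molecules of the two sides. The series closes with a -16.4 kcal/mol reaction energy at ωB97X-D/def2-SVP//B3LYP-D3(BJ)/def2-SVP in the gas phase, in electronic energy, between the separate, relaxed molecules of the two sides.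

What remains is the distance of each barrier from the one at the geometry's own level, taken in the same sequence. To begin, in electronic energy in the gas phase, the change from B3LYP-D3(BJ)/def2-SVP to B3LYP/def2-SVP//B3LYP-D3(BJ)/def2-SVP raises the barrier, counted from the separated molecules, by 11.0 kcal/mol. For the second single point, in electronic energy in the gas phase, the change from B3LYP-D3(BJ)/def2-SVP to PBE0-D3(BJ)/def2-TZVP//B3LYP-D3(BJ)/def2-SVP raises the barrier, counted from the separated molecules, by 1.5 kcal/mol. Within the pair, in electronic energy in the gas phase, the change from B3LYP-D3(BJ)/def2-SVP to M06-2X/6-31G(d)//B3LYP-D3(BJ)/def2-SVP raises the barrier, counted from the separated molecules, by 2.0 kcal/mol. For its other member, in electronic energy in the gas phase, the change from B3LYP-D3(BJ)/def2-SVP to M06-2X/def2-TZVP//B3LYP-D3(BJ)/def2-SVP raises the barrier, counted from the separated molecules, by 6.3 kcal/mol. Finally, in electronic energy in the gas phase, the change from B3LYP-D3(BJ)/def2-SVP to ωB97X-D/def2-SVP//B3LYP-D3(BJ)/def2-SVP raises the barrier, counted from the separated molecules, by 3.6 kcal/mol.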